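`Fc1c(F)c(F)c([S@:7](=[O:3])[S:9][CH2:8]c2ccccc2)c(F)c1F`

The forecaster thought first of the sulfinyl oxygen O3 and of the benzylic hydrogen H8 on C8. The step as drawn is `Fc1c(F)c(F)c([S@:7](=[O:3])[S:9][CH2:8]c2ccccc2)c(F)c1F>>Fc1c(F)c(F)c([S:7][OH:3])c(F)c1F.c1ccc([CH:8]=[S:9])cc1`. As drawn, from left to right, this step is a syn elimination of a thiosulfinate over five centres, giving a thiocarbonyl compound and a sulfenic acid.

What sits where? On the left, S7 bears the pentafluorophenyl ring, the doubly bound O3 and S9. S9 is joined to C8, which bears the phenyl ring and H8. On the right, the former H8 stands on O3, S7 keeps its ring, and C8 and S9 have left as a thiocarbonyl compound. Two bonds break, H8-C8 and S9-S7, and one forms, H8-O3. S7-O3 drops to a single bond, and C8-S9 rises to a double bond.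

What should the atoms do? The forecaster pictured O3 reaching back over S9-S7 to pull H8 off C8. It reasoned that S9-S7 would break in that same shift and that C8 and S9 would contract into a thiocarbonyl. It expected a transition state with a ring of five atoms: C8, H8, O3, S7 and S9.

How high should the barrier be? The forecaster reasoned that one cyclic shift would require no charge separation. It argued that the pentafluorophenyl group would drain electron density from S7 and would weaken S9-S7. It expected that group to make the departing fragment a better leaving group, and it thought O3 would stay basic enough to take the proton. The phenyl group on C8 should stabilise the developing thiocarbonyl through conjugation and should acidify H8. A long, weak sulfur-sulfur bond should let the hydrogen transfer and the scission proceed together. The forecaster concluded that all this should ease the climb.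

Where on the path should the transition state lie? The forecaster judged the two sides to be close in energy, with a mild climb at most. It reasoned that the transition state should then sit near the middle of the path. It pictured H8 roughly midway between C8 and O3. It expected H8-C8 to be stretched at that point, and it expected H8-O3 to have shortened already.

Now the energies. Here the level is ωB97M-V/def2-TZVP//B3LYP-D3(BJ)/def2-SVP in the gas phase, energies are told in free energy (harmonic, 1 atm) and a barrier is measured from the reactant at its lowest located minimum, save where something else is named. The balance of the step is a 0.3 kcal/mol reaction energy between the separate, relaxed molecules of the two sides, in free energy (harmonic, 1 atm) at ωB97M-V/def2-TZVP//B3LYP-D3(BJ)/def2-SVP in the gas phase. The step faces a barrier of 24.1 kcal/mol above the reactant at its lowest located minimum, in free energy (harmonic, 1 atm) at ωB97M-V/def2-TZVP//B3LYP-D3(BJ)/def2-SVP in the gas phase. The blind forecast of 28.0 kcal/mol for the barrier in free energy (harmonic, 1 atm) above the reactant at its lowest located minimum at ωB97M-V/def2-TZVP//B3LYP-D3(BJ)/def2-SVP in the gas phase was 3.9 kcal/mol too high.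

What moves at the saddle point? The optimised structure has a single imaginary frequency of 1142i cm-1. Within that mode, of the stretching of the three forming and breaking bonds in the imaginary mode, H8-O3 makes up 51%. Of the stretching of the three forming and breaking bonds in the imaginary mode, H8-C8 makes up 49%, and of the stretching of the three forming and breaking bonds in the imaginary mode, S9-S7 makes up 0%.

What becomes of the bonds to the hydrogen? On the carbon side the path starts with H8-C8 measuring 1.10 Å at the reactant end of the path, and next comes H8-C8 measuring 1.33 Å at the transition state. The forecast of 1.40 Å for H8-C8 was 0.07 Å too long, which counts as a hit. On the oxygen side the path closes with H8-O3 measuring 0.97 Å at the product end of the path, and the calculation has H8-O3 measuring 1.28 Å at the transition state. The forecast of 1.25 Å for H8-O3 was 0.03 Å too short, which counts as a hit. Along the sulfur-sulfur bond the path offers S9-S7 measuring 2.24 Å at the reactant end of the path and then S9-S7 measuring 2.57 Å at the transition state.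

How much bonding remains at that point? The bond orders are of Wiberg's kind, in the IAO basis and the charges are IAO charges, at B3LYP-D3(BJ)/def2-SVP. The structure holds a bond order of 0.41 for H8-O3 at the transition state, a bond order of 0.47 for H8-C8 and a bond order of 0.41 for S9-S7. The bond order of H8-C8 at the transition state, 0.47, is larger than that of S9-S7, 0.41. The other two bonds between the heavy atoms of the ring carry a bond order of 1.31 for C8-S9 at the transition state and a bond order of 1.13 for S7-O3. The reacting atoms stand with an angle H8-C8-S9-S7 of -3° at the transition state.

And the charges on the sulfinyl group? The calculation starts from S7 with a charge of 0.99 e at the reactant end of the path and O3 with a charge of -0.78 e. The saddle point then carries S7 with a charge of 0.76 e at the transition state and O3 with a charge of -0.64 e.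

How far along are the three bonds? H8-O3 stands at 47% of its change in bond order, H8-C8 stands at 49% of its change in bond order, and S9-S7 stands at 46% of its change in bond order. On average the three forming and breaking bonds stand at 47% of their change in bond order. The path runs in one stage, and along the path H8-C8 and H8-O3 change together. In the same way, along the path H8-O3 and S9-S7 change together. As for the place of the saddle point on the path, the blind forecast that the transition state would be central holds: the transition state is central.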